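`O=[C:2]=[CH2:5].FC=[C:7]=[O:6]`

The bonds in question are C5-C7, C2-O6, C5-C2 and C7-O6, in `O=[C:2]=[CH2:5].FC=[C:7]=[O:6]>>O=[C:2]1[CH2:5]/[C:7](=C\F)[O:6]1`. The step drawn here, read from left to right, is a [2+2] cycloaddition of two ketenes to a 4-alkylidene beta-lactone (the diketene type).

What are the two molecules on the left? One is the parent ketene: its central carbon C2 is double-bonded to an oxygen and to C5, a methylene end with two hydrogens. The other is fluoroketene: its central carbon C7 is double-bonded to O6 and to a carbon bearing one fluorine and one hydrogen.

What changes between the atoms? C5-C7 forms, and C2-O6 forms. C5-C2 drops to a single bond, and C7-O6 drops to a single bond.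

What stands on the right? The product is one molecule with a four-membered ring of three carbons and one oxygen. C2 is the carbonyl carbon of that ring, bound to O6. C5 is a methylene group joining C2 to C7. C7 also carries a double bond outside the ring, to the carbon bearing the fluorine.

Only the level of the energy changes: the geometries are those of B3LYP-D3(BJ)/def2-SVP; the comparison is of electronic energies in the gas phase; reaction energies are differences between the separate, relaxed molecules of the two sides. The reaction energy of this step is -39.0 kcal/mol at B3LYP-D3(BJ)/def2-SVP, -32.6 kcal/mol at B3LYP-D3(BJ)/def2-TZVP: a shift of +6.4 kcal/mol. In this class, with 134 steps counted, shifts run from +5.9 kcal/mol to +7.2 kcal/mol in eight cases of ten, with a median of +6.4 kcal/mol; this step is not among those counted; it lies inside that span. With a further step of this class in hand, add 6.4 kcal/mol to its reaction energy at B3LYP-D3(BJ)/def2-SVP to estimate the one at B3LYP-D3(BJ)/def2-TZVP, with a margin of 0.8 kcal/mol, as far as that span reaches from the median; that margin is on the change of level alone. On this step -39.0 kcal/mol plus 6.4 kcal/mol gives -32.6 kcal/mol, which is the value computed at B3LYP-D3(BJ)/def2-TZVP to the tenth. B3LYP-D3(BJ)/def2-TZVP puts this step's reaction energy too high: on the same geometries ωB97M-V/def2-TZVP gives -38.6 kcal/mol.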